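`CC[C:1]#[N+:4][CH-:5]/[CH:7]=[CH:3]\[CH3:10]`

Let's walk along this molecule atom by atom, and you keep your eye on the formal charges. C1 carries an ethyl group and is triple-bonded to N4, which bears the formal positive charge. N4 is joined to C5, the carbon with the formal negative charge. C5 is joined to C7, C7 is double-bonded to C3, and C3 holds the methyl carbon C10, with H10 as one of its three hydrogens. Count the chain from C1 through N4, C5, C7 and C3 to C10: six atoms, and the two carbons at its ends are the ones that matter to H10.

Now you see the whole step as drawn: `CC[C:1]#[N+:4][CH-:5]/[CH:7]=[CH:3]\[CH3:10]>>CC/[CH:1]=[N:4]/[CH:5]=[CH:7]\[CH:3]=[CH2:10]`. As drawn, from left to right, this step is a [1,6] shift of hydrogen from a methyl group, cis to the dipole on the far carbon of the vinyl group, to the nitrile carbon of a C-vinyl nitrile ylide, giving a 2-azatriene.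

Compare the two sides. On the right, C1 holds the former H10 next to its ethyl group, and C10 has become a methylene end with two hydrogens. Both formal charges are gone. So H10-C1 forms and H10-C10 breaks. Along the chain, C10-C3 rises to a double bond, C3-C7 drops to a single bond, C7-C5 rises to a double bond and N4-C1 drops from a triple to a double bond.

Two conventions before we follow the path. Throughout, the level is B3LYP-D3(BJ)/def2-SVP in the gas phase, the energies are given in electronic energy and a barrier is counted from the minimum at the reactant end of the path, unless something else is named. Also, by bond order is meant the Wiberg bond order in the IAO basis, by charge the IAO charge. The path runs in one stage.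

Take H10 and the two carbons that trade it, C10 and C1. Once 26% of the stretch of the path in which the bonds change lies behind, the electronic energy at B3LYP-D3(BJ)/def2-SVP in the gas phase has come to 6.1 kcal/mol above the minimum at the reactant end of the path; H10-C1 measures 1.88 Å (bond order 0.09), H10-C10 measures 1.12 Å (0.85).

Where does the transition state lie? The transition state comes at 58% of the stretch of the path in which the bonds change.

And how high does it stand? The calculation finds a barrier that comes to 11.1 kcal/mol above the minimum at the reactant end of the path, in electronic energy at B3LYP-D3(BJ)/def2-SVP in the gas phase. Right beside it stands a barrier that comes to 13.4 kcal/mol above the minimum at the reactant end of the path, in electronic energy at ωB97M-V/def2-TZVP//B3LYP-D3(BJ)/def2-SVP in the gas phase.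

What share of their change have H10-C1 and H10-C10 made at the transition state? The two forming and breaking bonds have made 43% of their change in bond order at the transition state, on average: by that measure (under 40% early, over 60% late) it is central; where it lies on the way, in per cent of the stretch, is another measure.

Beyond the transition state, look again at H10, C10 and C1. Once 75% of the stretch of the path in which the bonds change lies behind, the electronic energy at B3LYP-D3(BJ)/def2-SVP in the gas phase has come to 3.5 kcal/mol above the minimum at the reactant end of the path; H10-C1 measures 1.15 Å (bond order 0.75), H10-C10 measures 1.64 Å (0.17).

Careful here: the point at 75% of that stretch is not the path's end: its energy stands 21.0 kcal/mol above the minimum at the product end of the path. The whole step has a reaction energy of -17.5 kcal/mol between the minima at the two ends of the path, in electronic energy at B3LYP-D3(BJ)/def2-SVP in the gas phase.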